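Which bonds have to be made and broken in `N#C[C@@H:7]1[C:2](=O)[CH:1]=[C:6]1c1ccccc1F>>N#C/[CH:7]=[C:6](/c1ccccc1F)[CH:1]=[C:2]=O`? As drawn, from left to right, this step is an electrocyclic ring opening of a cyclobutenone to a vinylketene. One bond breaks: C2-C7, the ring bond between the carbonyl carbon and the carbon that bears the cyano group. And what is new on the product side? You will find no pair of atoms that gains a bond it lacked; the other changes lie in bonds already there. C1-C6 drops to a single bond. C6-C7 rises to a double bond, and C2-C1 rises to a double bond too.

What are you looking at on the left? A four-membered ring that holds a ketone carbonyl and one carbon-carbon double bond. What sits at its atoms? C7 carries the cyano group and one hydrogen and is drawn as a stereocentre, C6 carries an ortho-fluorophenyl group, and C1 carries one hydrogen. And on the right? You now have an open chain that ends at C2, a carbon with double bonds to both C1 and oxygen. Across C6-C7 the drawing fixes the geometry: the cyano group stands opposite the fluorophenyl group, on the side of C1.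

Electronic energies in the gas phase are used throughout; reaction energies are differences between the minima at the two ends of the path; both levels are run on one set of geometries, from B3LYP-D3(BJ)/def2-SVP. For this step the calculation gives a reaction energy of -3.5 kcal/mol at B3LYP-D3(BJ)/def2-SVP and of -1.3 kcal/mol at ωB97M-V/def2-TZVP: the reaction energy shifts by +2.2 kcal/mol. Over 127 counted steps of this class, the median shift is +3.3 kcal/mol and eight of ten fall between +1.9 kcal/mol and +5.0 kcal/mol; among those counted, this step lies inside that span. Given a further step of the class, the class's rule gives that step's reaction energy at ωB97M-V/def2-TZVP as the one at B3LYP-D3(BJ)/def2-SVP plus 3.3 kcal/mol; 1.7 kcal/mol is the margin (how far that span reaches from its median); it is the shift's spread that the margin measures: how near either level comes to the true value is another matter. On this step: -3.5 kcal/mol plus 3.3 kcal/mol gives -0.2 kcal/mol; the calculation at ωB97M-V/def2-TZVP has -1.3 kcal/mol, 1.1 kcal/mol away, inside the margin.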